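Start with the drawing: `Cl[C:3]1=[CH:1]C[CH:5]=[CH:2]1.CCC[CH:7]=[O:4]>>CCC[C@@H:7]1[C@H:1]2C[C@H:5]([CH:2]=[C:3]2Cl)[O:4]1`. What sits on or next to the reacting atoms? C3 carries the chlorine and stands next to C1, while C2 stands next to C5. A methylene links C1 and C5 in a five-membered ring, and those two carbons are the ends of the diene. On the other partner, C7 carries the propyl group and a hydrogen, and it is double-bonded to O4. C1-C7 forms and C5-O4 forms. C7-O4 drops to a single bond, C1-C3 drops to a single bond, C2-C5 drops to a single bond and C3-C2 rises to a double bond. As drawn, from left to right, this step is a hetero-Diels-Alder reaction of a diene with a heterodienophile. The path followed here is the endo one, with propyl as the reference group, and the reacting atoms form a ring of six atoms at the transition state.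

What would you forecast from the structures alone? The forecaster reasoned that a carbonyl group is a poor dienophile for a neutral diene with no acid to polarize it. It expected a barrier above that of an all-carbon cycloaddition with an activated alkene. The chlorine should have a small net effect on that barrier. For the reaction energy, the forecaster reasoned that two pi bonds become two sigma bonds. It expected the strong carbonyl pi bond and the bicyclic framework to keep the energy released below that of a carbon-carbon cycloaddition, though the step should still run downhill.

Now to the calculation. What follows is electronic energy at ωB97M-V/def2-TZVP on geometries from B3LYP-D3(BJ)/def2-SVP in the gas phase, with each barrier counted from the separated molecules, wherever nothing else is named. How high is the saddle point? The step faces a barrier of 20.2 kcal/mol at ωB97M-V/def2-TZVP//B3LYP-D3(BJ)/def2-SVP in the gas phase, in electronic energy, above the separated molecules. The blind forecast of 27.0 kcal/mol for the barrier in electronic energy above the separated molecules at ωB97M-V/def2-TZVP//B3LYP-D3(BJ)/def2-SVP in the gas phase turned out 6.8 kcal/mol too high.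

Now take the kinds of energy one at a time. Zero-point energy brings you to a barrier of 22.6 kcal/mol at ωB97M-V/def2-TZVP//B3LYP-D3(BJ)/def2-SVP in the gas phase, in electronic energy with zero-point energy, above the separated molecules. Enthalpy comes in with a barrier of 21.7 kcal/mol at ωB97M-V/def2-TZVP//B3LYP-D3(BJ)/def2-SVP in the gas phase, in enthalpy, above the separated molecules. The free energy of activation is the gap in free energy between the saddle point and the separated molecules, the quantity on which a rate constant depends. Its first value is a barrier of 36.0 kcal/mol at ωB97M-V/def2-TZVP//B3LYP-D3(BJ)/def2-SVP in the gas phase, in free energy (harmonic, 1 atm), above the separated molecules. A different treatment of the low modes gives a barrier of 36.4 kcal/mol at ωB97M-V/def2-TZVP//B3LYP-D3(BJ)/def2-SVP in the gas phase, in free energy (low modes after Grimme, 1 atm), above the separated molecules. The other standard state then gives a barrier of 34.1 kcal/mol at ωB97M-V/def2-TZVP//B3LYP-D3(BJ)/def2-SVP in the gas phase, in free energy (harmonic, 1 M), above the separated molecules. With both changes in place, you arrive at a barrier of 34.5 kcal/mol at ωB97M-V/def2-TZVP//B3LYP-D3(BJ)/def2-SVP in the gas phase, in free energy (low modes after Grimme, 1 M), above the separated molecules.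

What about the level of theory? On the geometries optimised at B3LYP-D3(BJ)/def2-SVP, the saddle point's and those of the minima on both sides, the barrier in electronic energy above the separated molecules in the gas phase comes to 16.5 kcal/mol at B3LYP-D3(BJ)/def2-SVP, 16.4 kcal/mol at PBE0-D3(BJ)/def2-TZVP, 22.6 kcal/mol at ωB97X-D/def2-TZVP and 20.2 kcal/mol at ωB97M-V/def2-TZVP. Taking the geometry's own level as the reference, from B3LYP-D3(BJ)/def2-SVP to PBE0-D3(BJ)/def2-TZVP//B3LYP-D3(BJ)/def2-SVP the barrier, counted from the separated molecules, moves by 0.1 kcal/mol: the two values count as about the same; both barriers are in electronic energy in the gas phase. In the same comparison, from B3LYP-D3(BJ)/def2-SVP to ωB97X-D/def2-TZVP//B3LYP-D3(BJ)/def2-SVP the barrier, counted from the separated molecules, rises by 6.1 kcal/mol; both barriers are in electronic energy in the gas phase.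

Continuum solvent comes last. The barrier, counted from the separated molecules, moves by 0.7 kcal/mol on the way from the gas phase into a conductor-like polarizable continuum model of toluene, at B3LYP-D3(BJ)/def2-SVP, in electronic energy: the two values count as about the same. Next, the barrier, counted from the separated molecules, rises by 1.5 kcal/mol on the way from the gas phase into the SMD (solvation model based on density) continuum model of toluene, at B3LYP-D3(BJ)/def2-SVP, in electronic energy. Then the barrier, counted from the separated molecules, rises by 1.2 kcal/mol on the way from the gas phase into a conductor-like polarizable continuum model of acetonitrile, at B3LYP-D3(BJ)/def2-SVP, in electronic energy. Finally, the barrier, counted from the separated molecules, rises by 1.8 kcal/mol on the way from the gas phase into the SMD (solvation model based on density) continuum model of acetonitrile, at B3LYP-D3(BJ)/def2-SVP, in electronic energy.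

Where does the step lead? The path ends with a reaction energy of -7.3 kcal/mol at ωB97M-V/def2-TZVP//B3LYP-D3(BJ)/def2-SVP in the gas phase, in electronic energy, between the minima at the two ends of the path. The geometry's own level gives a reaction energy of -3.1 kcal/mol at B3LYP-D3(BJ)/def2-SVP in the gas phase, in electronic energy, between the minima at the two ends of the path. The two sides also show a reaction energy of -12.3 kcal/mol at ωB97M-V/def2-TZVP//B3LYP-D3(BJ)/def2-SVP in the gas phase, in electronic energy, between the separate, relaxed molecules of the two sides. The blind forecast of -11.0 kcal/mol for the reaction energy in electronic energy between the separate, relaxed molecules of the two sides at ωB97M-V/def2-TZVP//B3LYP-D3(BJ)/def2-SVP in the gas phase turned out 1.3 kcal/mol too high, which counts as a hit.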